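Put every number aside for a moment and look only at the structures. The forecaster thought at once of a formyl group handed over inside one molecule. Here is the step: `C[C:4](=[O:6])[C:5](O)(O)[CH:9]=O>>C[C:4]([O:6][CH:9]=O)=[C:5](O)O`. What can you read off the drawing yourself? In the reactant `C[C:4](=[O:6])[C:5](O)(O)[CH:9]=O` the formyl carbon C9 is bonded to C5, and C5 also bears two hydroxyl groups. C4 is the ketone carbon, with O6 as its oxygen and a methyl group beside it. In the product `C[C:4]([O:6][CH:9]=O)=[C:5](O)O` C9 is bonded to O6. So C9-O6 forms and C5-C9 breaks. C4-O6 drops to a single bond, and C5-C4 rises to a double bond. The reacting atoms C4, C5, C9 and O6 form a ring of four atoms at the transition state.

How high did the forecaster expect the barrier to be? The forecaster reasoned that a ring of four atoms is an awkward frame for such a shift. It reasoned that C9 has to loosen its hold on C5 while it engages O6, so the barrier should be raised by that. Two things were expected to help. The forecaster pictured O6 as an internal nucleophile at the formyl carbon. It thought that the two hydroxyl groups would support C5 as a leaving centre. The methyl group was expected to matter hardly at all. The forecaster concluded that the barrier would be high and yet within reach.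

And the geometry? The forecaster expected both partial bonds to be stretched to a like extent. It guessed that the partial bond to oxygen would be the slightly shorter of the two, since the forecaster held that bonds to oxygen are shorter than bonds to carbon. Bond making and bond breaking were expected to be in balance, so the forecaster judged that the transition state would be central.

Now to the calculation, geometry first. The saddle point shows C9-O6 at 1.64 Å and C5-C9 at 1.99 Å at the transition state. How much bonding is there in these two contacts? A word on terms: bond orders are Wiberg bond orders in the IAO basis and charges are IAO charges, at B3LYP-D3(BJ)/def2-SVP on the data set's geometries. The calculation gives a bond order of 0.62 for C9-O6 at the transition state and a bond order of 0.42 for C5-C9. On how far each has come: C9-O6 has made 58% of its change in bond order, and C5-C9 has made 54% of its change in bond order. The other two ring bonds come out with a bond order of 1.19 for C5-C4 and a bond order of 1.33 for C4-O6.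

What does the step cost? A convention before the energies: what follows is electronic energy at B3LYP-D3/TZVP in the gas phase wherever nothing else is named, with each barrier counted from the reactant as the data set optimised it on its own. The energies are the RGD1 data set's own, at B3LYP-D3/TZVP; the set assigned the saddle point to this reaction with a trained classifier and reports no path followed from it at a DFT level; bond orders and charges are ours, at B3LYP-D3(BJ)/def2-SVP on the data set's geometries. The calculation gives a 47.0 kcal/mol barrier in electronic energy at B3LYP-D3/TZVP in the gas phase (above the reactant as the data set optimised it on its own). Between the two sides it gives a reaction energy of -0.4 kcal/mol in electronic energy at B3LYP-D3/TZVP in the gas phase (between the molecules of the two sides, each as the data set optimised it on its own). For the way back it gives a 47.5 kcal/mol reverse barrier in electronic energy at B3LYP-D3/TZVP in the gas phase (above the product as the data set optimised it on its own).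

Now you can go through the guesses one by one. On the energy: the blind forecast of 38.0 kcal/mol for the barrier in electronic energy at B3LYP-D3/TZVP in the gas phase (above the reactant as the data set optimised it on its own) came out 9.0 kcal/mol too low. On the new bond to oxygen: the blind forecast of 1.95 Å for C9-O6 at the transition state came out 0.31 Å too long. On the bond to the leaving carbon: the forecast of 2.05 Å for C5-C9 came out 0.06 Å too long, which counts as a hit. On where the saddle point stands between the two sides: the blind forecast that the transition state would be central holds: the transition state is central.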